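Take the bonds to be made and broken in `C[Si](C)(C)[C@H:1]1[C:8](=O)[CH:6]=[C:4]1C(F)(F)F>>C[Si](C)(C)/[CH:1]=[C:4](/C(F)(F)F)[CH:6]=[C:8]=O`: C8-C1 has to go, and no two atoms that stood apart get a bond to each other. The step drawn here, read from left to right, is an electrocyclic ring opening of a cyclobutenone to a vinylketene.

The left-hand molecule is a four-membered ring holding a ketone and one carbon-carbon double bond. Round the ring the atoms run C1, C8, C6, C4. C1 carries a hydrogen and a trimethylsilyl group, and it is drawn as a stereocentre. C8 is the carbonyl carbon, C6 carries one hydrogen, and C4 carries a trifluoromethyl group. The right-hand molecule is an open chain. C4-C1 rises to a double bond. C6-C4 drops to a single bond. C8-C6 rises to a double bond, which gives C8 two double bonds, one to C6 and one to its oxygen: this is the ketene end of the chain. C1 is now an alkene carbon with its hydrogen and its trimethylsilyl group, and it is no longer a stereocentre. The C4-C1 double bond is drawn with the trimethylsilyl group on the same side as C6, across from the trifluoromethyl group.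

Both levels are run on one set of geometries, from B3LYP-D3(BJ)/def2-SVP; all energies are electronic energies in the gas phase; by reaction energy is meant the difference between the minima at the two ends of the path. At B3LYP-D3(BJ)/def2-SVP this step's reaction energy is -2.9 kcal/mol; at B3LYP-D3(BJ)/def2-TZVP it is -6.1 kcal/mol: a shift of -3.2 kcal/mol. Over 127 counted steps of this class, shifts run from -2.2 kcal/mol to -1.0 kcal/mol in eight cases of ten, with a median of -1.7 kcal/mol; among those counted, this step lies under that span. On a further step of the class, take 1.7 kcal/mol off its reaction energy at B3LYP-D3(BJ)/def2-SVP to estimate the one at B3LYP-D3(BJ)/def2-TZVP, give or take 0.7 kcal/mol, that span's farthest reach from its median; that margin is on the change of level alone. Worked on this step, -2.9 kcal/mol less 1.7 kcal/mol makes -4.6 kcal/mol; the value computed at B3LYP-D3(BJ)/def2-TZVP is -6.1 kcal/mol, a gap of 1.5 kcal/mol, outside the margin.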